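`CO[C:8]([O:7][CH2:6][C:1](c1ccco1)=[CH2:3])=[S:4]`

S4-C3 is the bond to be formed and O7-C6 the bond to be broken in `CO[C:8]([O:7][CH2:6][C:1](c1ccco1)=[CH2:3])=[S:4]>>CO[C:8](=[O:7])[S:4][CH2:3][C:1](c1ccco1)=[CH2:6]`.

As drawn, from left to right, this step is a [3,3] rearrangement of an O-allylic thiono compound to the S-allylic thiolo compound, drawn as one step.

What is the starting molecule? Its C8 is a thiocarbonyl carbon, holding S4 by a double bond, O7 by a single bond, and a methoxy group. O7 is joined to the methylene carbon C6, and C6 to C1. C1 bears a furan ring, attached through the ring carbon next to the ring oxygen, and holds the terminal methylene carbon C3 by a double bond.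

What happens to the other bonds? C8-O7 rises to a double bond and S4-C8 drops to a single bond. At the far end of the chain, C6-C1 rises to a double bond and C1-C3 drops to a single bond.

What does the product look like at these atoms? C8 is a carbonyl carbon, S4 links it to the methylene carbon C3, and C6 is the terminal methylene carbon.

What shape do the reacting atoms take at the saddle point? S4, C8, O7, C6, C1 and C3 form a ring of six atoms there, a chair.

The zero of every barrier is the reactant at its lowest located minimum; the geometries are those optimised in the gas phase, and a solvent model enters by single-point energies on them; one level serves throughout, B3LYP-D3(BJ)/def2-SVP, and the energies are electronic.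

In the gas phase this step's barrier is 27.0 kcal/mol; in a conductor-like polarizable continuum model of acetonitrile it is 24.5 kcal/mol, a shift of -2.5 kcal/mol with the change of medium.

Among the steps counted for the class, 367 in all, the shifts centre on a median of -1.6 kcal/mol, with eight of ten inside -2.5 kcal/mol to -0.5 kcal/mol; this step belongs to those counted and lies at the lower edge of that span.

For a further step that belongs to this class, its barrier in the gas phase less 1.6 kcal/mol stands for the one in the conductor-like model of acetonitrile; the margin on that is 1.1 kcal/mol, the farthest that the span runs from its median; the margin takes up the spread of the shift: how near a continuum model comes to a real solvent is another matter; at 1.1 kcal/mol the margin is over half of the median's 1.6 kcal/mol: the rule says which way the barrier shifts rather than how far.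

For the step at hand, 27.0 kcal/mol less 1.6 kcal/mol gives 25.4 kcal/mol, while the conductor-like model of acetonitrile gives 24.5 kcal/mol, and that leaves 0.9 kcal/mol, inside the margin; with nothing taken off the gap would be 2.5 kcal/mol.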